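What could the forecaster see, and what lay out of its sight? It had the drawn structures, the bonds that change, the level and the medium, and it had no number from the calculation. The reaction as drawn is `c1ccc(c(Cl)c1Cl)S(=O)(Nc1c2c([n:4]cn1)[nH]n(CC)c2=O)=O.c1cc(F)ccc1[CH2:9][Br:1]>>c1cc(F)ccc1[CH2:9][n+:4]1cnc(NS(c2cccc(Cl)c2Cl)(=O)=O)c2c1[nH]n(c2=O)CC.[Br-:1]`.

As drawn, the step is an SN2 attack on an alkyl halide by a pyridine-type nitrogen.

The substrate holds a six-membered ring fused to a five-membered ring. N4 belongs to the former ring, and C9 is the methylene carbon that carries bromine in the fluorobenzyl bromide. N4-C9 forms and C9-Br1 breaks. In the product N4 bears a formal positive charge, and bromide stands apart as an anion.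

How high should the barrier be? The forecaster reasoned that N4 would be a poor nucleophile on an electron-poor ring. It also thought the neighbouring fused ring would partly shield that nitrogen. The forecaster argued that these features alone would push the barrier up. Several things were expected to pull the other way. The forecaster expected the benzylic carbon to help at the saddle point, and it judged bromide a good leaving group. It reasoned that the ring nitrogen-hydrogen group could reach the departing bromide and attract it electrostatically. It also expected contact between the substrate and the fluorobenzyl ring to add some attraction. The forecaster concluded that these attractions would bring the barrier down directly.

What about the two lengths? The forecaster reasoned that bromide would have to be largely ionic at the saddle point, so C9-Br1 should be strongly stretched. It argued that a weak nucleophile and a benzylic centre would keep N4-C9 stretched beyond its final length.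

Where do the numbers come from, and what do they mean?

A neural network potential named OrbMol v2 gave both energies and geometries.

Gas-phase electronic energy is meant, counted from the separate molecules, if nothing else is said.

So how high is the climb? The calculation arrives at a barrier that comes to 30.0 kcal/mol. The blind guess of 21.0 kcal/mol for the barrier lies 9.0 kcal/mol under the calculated value. A single initial conformer lies behind the barrier.

An energy alone leaves the structure of the saddle point open, and a length needs something to be set against. GFN2-xTB gave both the charges and the Wiberg bond orders.

What has happened to the breaking bond? The saddle point has a bond order of 0.39 for C9-Br1 in the transition state. Set side by side, the optimised structures show C9-Br1 measuring 1.96 Å at the path's reactant end and C9-Br1 at 2.63 Å at the transition state. The forecast of 2.50 Å for C9-Br1 is 0.13 Å shorter than the calculated value.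

And the forming bond? Its count at the saddle point is a bond order of 0.42 for N4-C9. The computed geometries give N4-C9 measuring 1.49 Å at the path's product end and N4-C9 at 1.88 Å at the saddle point. The guess of 2.05 Å for N4-C9 is 0.17 Å longer than the calculated value. The potential approximates ωB97M-V/def2-TZVPD.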